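Student: For `C[C:5]1=[C:1](c2ccc(C(F)(F)F)cc2)[CH2:3]S[CH2:7]1>>C[c:5]1[c:1](-c2ccc(C(F)(F)F)cc2)[cH:3]s[cH:7]1.[H][H]`, how high is the climb, and what does the top of it look like?

Tutor: On seeing these structures the forecaster thought that H3 and H7 would leave the ring in a single cyclic transition state. Let us read the drawing with that thought in mind. The ring has five atoms: the sulfur, C3, C1, C5 and C7. C3 and C7 are the two methylene carbons, each bonded to the sulfur. C1 and C5 are joined by the double bond. C1 carries an aryl ring with a trifluoromethyl group, and C5 carries a methyl group. On the way to the thiophene `C[c:5]1[cH:7]s[cH:3][c:1]1-c1ccc(C(F)(F)F)cc1`, H3-C3 and C7-H7 break, and H3-H7 forms. In the drawn product, C3-C1 and C5-C7 rise to double bonds, and C1-C5 drops to a single bond. The step drawn here, read from left to right, is a loss of dihydrogen from a five-membered ring (a 1,4-elimination across the ring).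

Take the barrier next, still from the structures alone. The forecaster argued that two strong carbon-hydrogen bonds would have to weaken before the pull of the forming hydrogen-hydrogen bond and the new ring could be felt. It expected the aryl ring on C1 and the methyl group on C5 to matter little, because they stand on the alkene carbons and away from the methylenes that lose hydrogen. The trifluoromethyl group was thought to be too remote to register. The forecaster concluded that the barrier should lie close to that of the parent heterocycle.

For the geometry the forecaster pictured a fairly symmetric transition state in the middle of the path. It expected both carbon-hydrogen bonds to be clearly stretched and the distance between H3 and H7 to have contracted already. The slight electronic difference between C3 and C7 should leave the two carbon-hydrogen distances nearly equal. The forecaster concluded that the transition state would be central.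

Now let us turn to the calculation. Unless the sentence names something else, read every energy as electronic energy at ωB97M-V/def2-TZVP on geometries from B3LYP-D3(BJ)/def2-SVP in the gas phase and every barrier as measured from the minimum at the reactant end of the path.

The climb comes first. The calculation gives a barrier of 62.7 kcal/mol at ωB97M-V/def2-TZVP//B3LYP-D3(BJ)/def2-SVP in the gas phase, in electronic energy, above the minimum at the reactant end of the path. The blind forecast of 45.0 kcal/mol for the barrier in electronic energy above the minimum at the reactant end of the path at ωB97M-V/def2-TZVP//B3LYP-D3(BJ)/def2-SVP in the gas phase came out 17.7 kcal/mol too low.

For the step as a whole there is a reaction energy of 15.1 kcal/mol at ωB97M-V/def2-TZVP//B3LYP-D3(BJ)/def2-SVP in the gas phase, in electronic energy, between the minima at the two ends of the path. The path runs in one stage.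

Next, look at the saddle point itself, which has a single imaginary frequency of 1518i cm-1. Of the stretching of the three forming and breaking bonds in the imaginary mode, H3-H7 makes up 49%. Of the stretching of the three forming and breaking bonds in the imaginary mode, H3-C3 makes up 25%. Of the stretching of the three forming and breaking bonds in the imaginary mode, C7-H7 makes up 26%.

Now take the bonds one at a time, beginning on the aryl side of the ring. The starting structure has H3-C3 at 1.10 Å at the reactant end of the path. The optimised saddle point has H3-C3 at 1.53 Å at the transition state. The forecast of 1.45 Å for H3-C3 came out 0.08 Å too short, which counts as a hit.

On the methyl side of the ring we find C7-H7 at 1.10 Å at the reactant end of the path and C7-H7 at 1.55 Å at the transition state. H3-C3 at the transition state, 1.53 Å, and C7-H7, 1.55 Å, are about the same.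

The forming bond comes next, with H3-H7 at 0.76 Å at the product end of the path and H3-H7 at 1.03 Å at the transition state. The forecast of 1.05 Å for H3-H7 came out 0.02 Å too long, which counts as a hit.

What do the electrons do at this point? By bond order is meant the Wiberg bond order in the IAO basis, by charge the IAO charge, at B3LYP-D3(BJ)/def2-SVP. The bond order of H3-C3 at the transition state, 0.45, and that of C7-H7, 0.44, are about the same, and the forming bond shows an H3-H7 bond order of 0.44 at the transition state. Inside the ring we find a C3-C1 bond order of 1.23, a C5-C7 bond order of 1.26 and a C1-C5 bond order of 1.51.

Now the charges, atom by atom. The departing hydrogen on the aryl side starts as H3 with a charge of 0.14 e at the reactant end of the path and then appears as H3 with a charge of 0.01 e at the transition state. Its carbon goes from C3 with a charge of -0.31 e at the reactant end of the path to C3 with a charge of -0.27 e at the transition state. On the methyl side the calculation has H7 with a charge of 0.14 e at the reactant end of the path and H7 with a charge of 0.01 e at the transition state. The carbon there has C7 with a charge of -0.32 e at the reactant end of the path and C7 with a charge of -0.28 e at the transition state.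

Finally, how far along the path do the bonds stand at the top? H3-H7 stands at 44% of its change in bond order. H3-C3 stands at 52% of its change in bond order, and C7-H7 stands at 53% of its change in bond order. At the transition state, C7-H7 and H3-C3 are about equally far along, and along the path C7-H7 and H3-C3 change together. The three forming and breaking bonds have made 50% of their change in bond order on average at the transition state. The blind forecast that the transition state would be central holds: the transition state is central.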